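Start with what hangs on the chain: `C/[N:8]=[C:4](C)/[CH:1]=[C:9](/c1ccc(Br)cc1)[CH3:6]>>C[NH:8]/[C:4](C)=[CH:1]\[C:9](c1ccc(Br)cc1)=[CH2:6]`. N8 carries a methyl group and is double-bonded to C4, which carries a second methyl group. C4 is joined to C1, a carbon with one hydrogen, and C1 is double-bonded to C9. C9 bears the bromophenyl ring and the methyl carbon C6, and H6 is one of the three hydrogens on C6.

H6 leaves C6 and ends up on N8: H6-C6 breaks and H6-N8 forms. The double bonds shift along the chain: C6-C9 rises to a double bond, C1-C4 rises to a double bond, C9-C1 drops to a single bond and C4-N8 drops to a single bond. The step drawn here, read from left to right, is a [1,5] sigmatropic shift of hydrogen from a methyl group, cis to the imine carbon and facing the lone pair of nitrogen, to the nitrogen of a 1-azadiene, giving a dienamine.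

From the structures one would expect the chain to have to bend until C6 and N8 approach each other. The forecaster pictured the hydrogen crossing a long gap between them. It reasoned that nitrogen should take up the hydrogen better than a carbon end would, and that enamine character growing at C4 and C1 should ease the electron shift. It thought the bromophenyl group on C9 should help a little by spreading charge at the carbon end, a mistaken premise, since the ring sits on the middle carbon of the C6-C9-C1 allyl unit and cannot take up charge from C6 by conjugation. For the overall step, the forecaster reasoned that an enamine form should lie above its imine. It also reasoned that a terminal alkene in place of a substituted internal one should cost energy. Longer conjugation in the dienamine and conjugation of the new double bond with the ring should pay back part of that cost. The step should therefore be uphill.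

Now for the energies: what follows is electronic energy at ωB97M-V/def2-TZVP on geometries from B3LYP-D3(BJ)/def2-SVP in the gas phase, with each barrier counted from the reactant at its lowest located minimum, wherever nothing else is named. The hydrogen has to get over a 25.7 kcal/mol barrier above the reactant at its lowest located minimum, in electronic energy at ωB97M-V/def2-TZVP//B3LYP-D3(BJ)/def2-SVP in the gas phase. The blind forecast of 31.0 kcal/mol for the barrier in electronic energy above the reactant at its lowest located minimum at ωB97M-V/def2-TZVP//B3LYP-D3(BJ)/def2-SVP in the gas phase proved 5.3 kcal/mol too high.

A synthetic chemist will want that figure in other kinds of energy. The first rung of the ladder is a 23.3 kcal/mol barrier above the reactant at its lowest located minimum, in electronic energy with zero-point energy at ωB97M-V/def2-TZVP//B3LYP-D3(BJ)/def2-SVP in the gas phase. Next stands a 22.5 kcal/mol barrier above the reactant at its lowest located minimum, in enthalpy at ωB97M-V/def2-TZVP//B3LYP-D3(BJ)/def2-SVP in the gas phase. The rung after that is a 25.0 kcal/mol barrier above the reactant at its lowest located minimum, in free energy (harmonic, 1 atm) at ωB97M-V/def2-TZVP//B3LYP-D3(BJ)/def2-SVP in the gas phase. Changing the standard state gives a 25.0 kcal/mol barrier above the reactant at its lowest located minimum, in free energy (harmonic, 1 M) at ωB97M-V/def2-TZVP//B3LYP-D3(BJ)/def2-SVP in the gas phase.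

The treatment of low modes after Grimme gives each vibration an entropy between that of a harmonic oscillator and that of a free rotor, closer to the rotor the softer the vibration, while zero-point energy and enthalpy stay harmonic. With it the calculation arrives at a 24.3 kcal/mol barrier above the reactant at its lowest located minimum, in free energy (low modes after Grimme, 1 atm) at ωB97M-V/def2-TZVP//B3LYP-D3(BJ)/def2-SVP in the gas phase. The other standard state gives a 24.3 kcal/mol barrier above the reactant at its lowest located minimum, in free energy (low modes after Grimme, 1 M) at ωB97M-V/def2-TZVP//B3LYP-D3(BJ)/def2-SVP in the gas phase.

The structures can also stay put while the method changes. Keeping the structures of the saddle point and of the minima on both sides as B3LYP-D3(BJ)/def2-SVP gave them, the barrier in electronic energy above the reactant at its lowest located minimum in the gas phase is 21.5 kcal/mol at B3LYP-D3(BJ)/def2-SVP, 21.1 kcal/mol at PBE0-D3(BJ)/def2-TZVP, 25.0 kcal/mol at ωB97X-D/def2-TZVP and 25.7 kcal/mol at ωB97M-V/def2-TZVP. Taking the level that made the structures as the reference, in electronic energy in the gas phase, the change from B3LYP-D3(BJ)/def2-SVP to PBE0-D3(BJ)/def2-TZVP//B3LYP-D3(BJ)/def2-SVP moves the barrier, counted from the reactant at its lowest located minimum, by 0.4 kcal/mol: the two values count as about the same. In the same comparison, in electronic energy in the gas phase, the change from B3LYP-D3(BJ)/def2-SVP to ωB97X-D/def2-TZVP//B3LYP-D3(BJ)/def2-SVP raises the barrier, counted from the reactant at its lowest located minimum, by 3.5 kcal/mol.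

That leaves where the step leads. The path ends with a reaction energy that comes to 0.7 kcal/mol between the minima at the two ends of the path, in electronic energy at ωB97M-V/def2-TZVP//B3LYP-D3(BJ)/def2-SVP in the gas phase. The same path also has a reaction energy that comes to 0.3 kcal/mol between the minima at the two ends of the path, in electronic energy at B3LYP-D3(BJ)/def2-SVP in the gas phase. The last figure is a reaction energy that comes to 0.9 kcal/mol between the reactant and the product, each at its lowest located minimum, in electronic energy at ωB97M-V/def2-TZVP//B3LYP-D3(BJ)/def2-SVP in the gas phase. The blind forecast of 6.0 kcal/mol for the reaction energy in electronic energy between the reactant and the product, each at its lowest located minimum at ωB97M-V/def2-TZVP//B3LYP-D3(BJ)/def2-SVP in the gas phase proved 5.1 kcal/mol too high.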